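Look at what hangs on the reacting atoms in `C[N-:4][N+:3]#[C:2]c1ccc([N+](=O)[O-])cc1.CS[C:6]#[CH:1]>>CS[c:6]1[c:2](-c2ccc([N+](=O)[O-])cc2)[n:3][n:4](C)[cH:1]1`. C2 carries a benzene ring with a nitro group at its far end, and N3 stands next to it with no group of its own. N4 carries a methyl group. In the alkyne, C6 carries the methylthio group and C1 carries a hydrogen. Two bonds form, C2-C6 and N4-C1. The product is a ring of five atoms, with the nitro-bearing benzene ring and the methylthio group on neighbouring ring carbons. The step drawn here, read from left to right, is a 1,3-dipolar cycloaddition of a nitrile imine to an alkyne.

From these structures the forecaster reasoned that the nitro group would leave the nitrile imine poor in electrons at C2. It reasoned that the main flow of electrons should run from the alkyne into the nitrile imine. The forecaster thought that the methylthio group would enrich C1 over C6. Joining C2 to C6 and N4 to C1 should then be the less natural match of polarity. The forecaster concluded that this orientation would cost some extra climb, while a reactive nitrile imine should still keep it easy. For the energy of the whole step, the forecaster argued that two new sigma bonds would replace two pi bonds. It expected a high-energy dipole to end up in a far stabler ring. The forecaster judged that the step would be very exothermic, and it assumed that the nitro and methylthio groups would change this only a little.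

The level is ωB97M-V/def2-TZVP//B3LYP-D3(BJ)/def2-SVP in the gas phase and the energies are given in electronic energy, unless something else is named; a barrier is counted from the complex of the two partners. How high is the saddle point above the complex? With the saddle point and the minima on both sides kept as optimised at B3LYP-D3(BJ)/def2-SVP, the barrier in electronic energy above the complex of the two partners in the gas phase comes to 11.0 kcal/mol at B3LYP-D3(BJ)/def2-SVP, 11.2 kcal/mol at B3LYP-D3(BJ)/def2-TZVP, 11.5 kcal/mol at M06-2X/6-31G(d), 9.8 kcal/mol at PBE0-D3(BJ)/def2-SVP and 11.4 kcal/mol at ωB97M-V/def2-TZVP. On the barrier, the blind forecast of 12.0 kcal/mol for the barrier in electronic energy above the complex of the two partners at ωB97M-V/def2-TZVP//B3LYP-D3(BJ)/def2-SVP in the gas phase was 0.6 kcal/mol too high, which counts as a hit.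

Each of these levels can be set against the one that made the structures. Going from B3LYP-D3(BJ)/def2-SVP to B3LYP-D3(BJ)/def2-TZVP//B3LYP-D3(BJ)/def2-SVP, in electronic energy in the gas phase, moves the barrier, counted from the complex of the two partners, by 0.2 kcal/mol, which counts as about the same. Likewise, going from B3LYP-D3(BJ)/def2-SVP to M06-2X/6-31G(d)//B3LYP-D3(BJ)/def2-SVP, in electronic energy in the gas phase, moves the barrier, counted from the complex of the two partners, by 0.5 kcal/mol, which counts as about the same. For the remaining comparison, going from B3LYP-D3(BJ)/def2-SVP to PBE0-D3(BJ)/def2-SVP//B3LYP-D3(BJ)/def2-SVP, in electronic energy in the gas phase, lowers the barrier, counted from the complex of the two partners, by 1.2 kcal/mol.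

The surrounding medium comes last. Going from the gas phase to a conductor-like polarizable continuum model of acetonitrile at B3LYP-D3(BJ)/def2-SVP, in electronic energy, moves the barrier, counted from the complex of the two partners, by 0.1 kcal/mol, which counts as about the same, and going from the gas phase to the SMD (solvation model based on density) continuum model of acetonitrile at B3LYP-D3(BJ)/def2-SVP, in electronic energy, moves the barrier, counted from the complex of the two partners, by 0.4 kcal/mol, which counts as about the same. Next, going from the gas phase to a conductor-like polarizable continuum model of toluene at B3LYP-D3(BJ)/def2-SVP, in electronic energy, moves the barrier, counted from the complex of the two partners, by 0.1 kcal/mol, which counts as about the same, and going from the gas phase to the SMD (solvation model based on density) continuum model of toluene at B3LYP-D3(BJ)/def2-SVP, in electronic energy, moves the barrier, counted from the complex of the two partners, by 0.5 kcal/mol, which counts as about the same.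

Where does the step lead? The path ends with a -107.6 kcal/mol reaction energy in electronic energy between the minima at the two ends of the path at ωB97M-V/def2-TZVP//B3LYP-D3(BJ)/def2-SVP in the gas phase. The blind forecast of -85.0 kcal/mol for the reaction energy in electronic energy between the minima at the two ends of the path at ωB97M-V/def2-TZVP//B3LYP-D3(BJ)/def2-SVP in the gas phase was 22.6 kcal/mol too high. The geometry level has a -103.1 kcal/mol reaction energy in electronic energy between the minima at the two ends of the path at B3LYP-D3(BJ)/def2-SVP in the gas phase.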